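The forecaster could see the structures of the two molecules and of the product, along with the bonds that change. It could see no energy, no length and no charge.

The labelled drawing runs `C[N+:9](=[CH2:6])[N-:2]C(=O)C(F)(F)F.C1CC1[C:3]#[CH:4]>>C[N:9]1[CH2:6][C:3](C2CC2)=[CH:4][N:2]1C(=O)C(F)(F)F`. As drawn, from left to right, this step is a 1,3-dipolar cycloaddition of an azomethine imine to an alkyne. Partner A is `[CH2:6]=[N+:9](C)[N-:2]C(=O)C(F)(F)F`, which bears N2, C6 and N9, and partner B is `[CH:4]#[C:3]C1CC1`, which bears C3 and C4. In partner A, N9 has a methyl group and a positive formal charge and is doubly bound to C6. N2 stands next to N9, has a negative formal charge and carries the trifluoroacetyl group. In partner B, C3 bears the cyclopropyl ring and is triply bound to C4, the terminal carbon. Two bonds form, C6-C3 and N2-C4, while C6-N9 drops to a single bond and C3-C4 drops to a double bond.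

What shape should the transition state have? The forecaster reasoned that N2 would keep the nucleophilic character of partner A. It reasoned that C6 would be the electrophilic end. The cyclopropyl ring on C3 should soak up positive charge building at that carbon. N2-C4 should therefore be the shorter of the two new bonds at the transition state, and C6-C3 should stay the longer. With both new bonds still beyond their final lengths and the ring only partly made, the transition state should be central.

How high should the barrier be? The forecaster judged that the free-energy barrier would be an electronic barrier raised by the entropic cost of uniting two molecules.

Now the geometry. The optimised structure has C6-C3 measuring 2.20 Å at the transition state. The forecast of 2.35 Å for C6-C3 turned out 0.15 Å too long, which counts as a hit. For the other new bond it has N2-C4 measuring 2.30 Å. The forecast of 2.15 Å for N2-C4 turned out 0.15 Å too short, which counts as a hit. But the guess that N2-C4 would be the shorter new bond at the transition state does not hold: C6-C3 is the shorter. Once the ring is shut, the path closes with C6-C3 measuring 1.51 Å at the product end of the path and N2-C4 measuring 1.41 Å.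

Next comes the bonding itself. The bond orders are of Wiberg's kind, in the IAO basis and the charges are IAO charges, at B3LYP-D3(BJ)/def2-SVP. The saddle region of the path carries a bond order of 0.32 for C6-C3 at the transition state and a bond order of 0.25 for N2-C4. The two bonds that the partners bring to the step show a bond order of 1.43 for C6-N9 and a bond order of 2.49 for C3-C4. Measured against the two ends of the path, C6-C3 has made 32% of its change in bond order, and N2-C4 has made 23% of its change in bond order. On average the two forming bonds stand at 27% of their change in bond order, with a synchronicity of 0.84 at the transition state. Along the path the bonds change in one stage. The blind forecast that the transition state would be central does not hold: the transition state is early.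

What remains are the energies. What follows is free energy (harmonic, 1 atm) at ωB97X-D/def2-TZVP on geometries from B3LYP-D3(BJ)/def2-SVP in the gas phase, with each barrier counted from the separated molecules, wherever nothing else is named. Which frontier orbitals face each other across the narrower gap? Partner A brings the HOMO of partner A at -6.8 eV at B3LYP-D3(BJ)/def2-SVP and the LUMO of partner A at -2.4 eV at B3LYP-D3(BJ)/def2-SVP. Partner B brings the HOMO of partner B at -6.8 eV at B3LYP-D3(BJ)/def2-SVP and the LUMO of partner B at 0.9 eV at B3LYP-D3(BJ)/def2-SVP. The gap from the HOMO of partner A to the LUMO of partner B at B3LYP-D3(BJ)/def2-SVP, 7.7 eV, is larger than the gap from the HOMO of partner B to the LUMO of partner A at B3LYP-D3(BJ)/def2-SVP, 4.5 eV.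

What does it cost to bring each partner into shape for the meeting? The electronic distortion energy of partner B at B3LYP-D3(BJ)/def2-SVP in the gas phase, 9.0 kcal/mol, is smaller than that of partner A, 14.4 kcal/mol. Once the two shapes are in contact, the balance is simple to state: the 14.4 kcal/mol of electronic energy to distort partner A, the 9.0 kcal/mol of electronic energy to distort partner B and the electronic interaction energy of -15.4 kcal/mol between them add up to the barrier of 8.0 kcal/mol in electronic energy above the separated molecules at B3LYP-D3(BJ)/def2-SVP in the gas phase.

Where does the step end, and what must it clear on the way? Between its two sides the calculation has a -40.2 kcal/mol reaction energy at ωB97X-D/def2-TZVP//B3LYP-D3(BJ)/def2-SVP in the gas phase, in free energy (harmonic, 1 atm), between the separate, relaxed molecules of the two sides. In free energy the step must clear a barrier of 28.5 kcal/mol at ωB97X-D/def2-TZVP//B3LYP-D3(BJ)/def2-SVP in the gas phase, in free energy (harmonic, 1 atm), above the separated molecules. The blind forecast of 24.0 kcal/mol for the barrier in free energy (harmonic, 1 atm) above the separated molecules at ωB97X-D/def2-TZVP//B3LYP-D3(BJ)/def2-SVP in the gas phase turned out 4.5 kcal/mol too low.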